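`COC(=O)C[S@:6](=[O:8])[S:7][CH:9](C)C`

Notes for later, straight off the drawing. S6 carries O8 on a double bond and S7 on a single bond, and a methylene on S6 leads over to a methyl ester. S7 is bonded on to C9, the middle carbon of an isopropyl group, and H9 is the one hydrogen on C9. The whole step as drawn: `COC(=O)C[S@:6](=[O:8])[S:7][CH:9](C)C>>COC(=O)C[S:6][OH:8].C[C:9](C)=[S:7]`. As drawn, from left to right, this step is a syn elimination of a thiosulfinate over five centres, giving a thiocarbonyl compound and a sulfenic acid.

On the left stands one molecule, `COC(=O)C[S@:6](=[O:8])[S:7][CH:9](C)C`, with the ester end and the isopropyl end joined through S7-S6. On the right stand two molecules. One is the sulfenic acid `COC(=O)C[S:6][OH:8]`, where O8 is singly bonded to S6 and carries the former H9. The other is the thiocarbonyl compound `C[C:9](C)=[S:7]`, with C9 as its thiocarbonyl carbon and S7 as its sulfur. The one new bond is H9-O8. H9-C9 breaks, and S7-S6 breaks. C9-S7 rises to a double bond. S6-O8 drops to a single bond. At the transition state the reacting atoms H9, C9, S7, S6 and O8 form a ring of five atoms. S6 is drawn as a stereocentre in the reactant; in the sulfenic acid it has two neighbours and no configuration is drawn. No atom on either side is drawn with a formal charge.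

A single level serves throughout, B3LYP-D3(BJ)/def2-SVP in the gas phase, for geometries and harmonic frequencies too; throughout this class one molecule becomes two; the two reaction energies told here are taken between the separate, relaxed molecules of the two sides, as the product side's energy less the reactant side's. This step's reaction energy is 8.7 kcal/mol in electronic energy and 6.3 kcal/mol with zero-point energy: a correction of -2.4 kcal/mol. Every vibration keeps some energy even at absolute zero, its zero-point energy, and the correction is the change of that energy; one molecule ends as two, so some vibrations have turned into free motion, and the product side holds less zero-point energy. Class aside, over 8,900 computed steps in which one molecule becomes two, none larger than 27 non-hydrogen atoms, the corrections centre on a median of -3.7 kcal/mol, with four in five between -5.0 kcal/mol and -2.4 kcal/mol; for any such step of a class not counted here the rule by the count of molecules says: take 3.7 kcal/mol off its electronic reaction energy; margin 1.3 kcal/mol. Within the class, over 96 counted steps, the correction has its median at -2.4 kcal/mol; -2.8 kcal/mol to -1.8 kcal/mol holds four of five; this step lies inside that range. The class's own rule puts the reaction energy with zero-point energy of a further step of the class at its electronic reaction energy less 2.4 kcal/mol, margin 0.6 kcal/mol, that range's farthest reach from its median, which covers at least four in five of the counted steps; it is the correction's spread that the margin measures: how accurate the reaction energy is at this level is another matter. This step by the count of molecules: 5.0 kcal/mol, against 6.3 kcal/mol from the calculation, a gap of 1.3 kcal/mol, inside the count's margin of 1.3 kcal/mol. The class's rule on this step: 8.7 kcal/mol less 2.4 kcal/mol gives 6.3 kcal/mol, which is the computed value to the tenth; of the two the class's rule lands nearer.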